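I start where the forecaster started. The forecaster thought of a three-membered ring of one carbon and two oxygens that opens into a chain. I write the reactant as `NC(=O)[CH:2]1[O:4][O:8]1` and the product as `N/C([O-])=[CH:2]\[O+:4]=[O:8]`. C2 carries the carboxamide group and sits between O4 and O8. I read the change off the drawings. C2-O8 breaks. The bond from C2 to the amide carbon rises to a double bond, and the amide C=O drops to a single bond. The two oxygens stay joined to each other, and O4-O8 rises to a double bond.

Now the forecaster's reasoning, step by step. The forecaster reasoned that the carboxamide group on the ring carbon would take up negative charge once the ring has opened. It reasoned that this should stabilise the open form and should bring the barrier down somewhat. The forecaster argued that the ring has genuine single bonds to give up, so the opening should cost energy overall. It thought that the help from the amide would arrive only when the carbon has flattened into conjugation. The forecaster concluded that the barrier should stay high in spite of the substituent. The forecaster inferred that a step which costs energy should have a transition state that looks like the product. It expected the breaking carbon-oxygen bond to be stretched past the midpoint between its ring length and its open separation.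

I commit to that and move to the calculation. Geometry comes before energy. I ask how long the breaking bond is in the ring. The optimised ring has a C2-O8 distance of 1.39 Å at the reactant end of the path. At the saddle point I find a C2-O8 distance of 1.99 Å at the transition state. On this length, the forecast of 1.95 Å for C2-O8 came out 0.04 Å too short, which counts as a hit. The saddle point carries a single imaginary frequency of 605i cm-1.

Next I ask how much bonding is left. A convention is needed here: charges are IAO charges and bond orders are Wiberg bond orders in the IAO basis. The computed structure shows a C2-O8 bond order of 0.41 at the transition state and a C2-O4 bond order of 1.37. As a share of the whole change, C2-O8 stands at 88% of its change in bond order. Also, the path has a single stage. Where the saddle point lies along the path: the blind forecast that the transition state would be late holds: the transition state is late.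

I look at the charges on the two atoms that part. O8 goes from a charge of -0.23 e on O8 at the reactant end of the path to a charge of -0.39 e on O8 at the transition state. C2 goes from a charge of 0.25 e on C2 at the reactant end of the path to a charge of 0.24 e on C2 at the transition state.

Now the energies. For these, the level is B3LYP-D3(BJ)/def2-SVP in the gas phase and the energies are given in electronic energy, unless something else is named; a barrier is counted from the minimum at the reactant end of the path. Between the two ends I get a reaction energy in electronic energy between the minima at the two ends of the path at B3LYP-D3(BJ)/def2-SVP in the gas phase that comes to 16.7 kcal/mol. The climb to the saddle point comes out as a barrier of 42.1 kcal/mol in electronic energy above the minimum at the reactant end of the path at B3LYP-D3(BJ)/def2-SVP in the gas phase. The blind forecast of 38.0 kcal/mol for the barrier in electronic energy above the minimum at the reactant end of the path at B3LYP-D3(BJ)/def2-SVP in the gas phase came out 4.1 kcal/mol too low. With the geometries unchanged, a better level, ωB97M-V/def2-TZVP, gives this step a barrier of 46.5 kcal/mol and a reaction energy of +24.6 kcal/mol.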